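The question is which bonds change along `FC(F)(F)[C:9]([CH:8]=[CH2:7])=[O:3].C/[CH:1]=[CH:2]\c1ccco1>>C[C@@H:1]1[O:3][C:9](C(F)(F)F)=[CH:8][CH2:7][C@@H:2]1c1ccco1`, where the transition state lies and how high the barrier stands.

In the ketone, a trifluoromethyl group sits on the carbonyl carbon C9, which also carries O3 and the vinyl group with its carbons C8 and C7. In the alkene, C1 bears a methyl group and C2 bears a furan ring, and these two groups are drawn cis. Two bonds form, C7-C2 and O3-C1. C8-C9 rises to a double bond. C7-C8 drops to a single bond, C9-O3 drops to a single bond and C2-C1 drops to a single bond. As drawn, from left to right, this step is a hetero-Diels-Alder reaction of a heterodiene with an alkene.

From the structures one would expect the trifluoromethyl group to drain density from C9 and make the heterodiene electron poor. The furyl and methyl groups should make the alkene electron rich, so electrons should flow from the alkene into the heterodiene. The forecaster reasoned that C7 would be the electrophilic end of the heterodiene and, mistakenly, that the furyl group would delocalize the charge developing on C2 (attack of C7 at C2 would leave the positive charge on C1, where the furyl group cannot delocalize it). It reasoned that C7-C2 would therefore be ahead at the transition state and that O3-C1 would form later. Both bonds should still develop in a single event, so the forecaster expected one stage with no intermediate. Activated partners should put the transition state before the midpoint. The forecaster reasoned that the uneven bond formation and the cis alkene would push it back, and it judged it central. The forecaster expected the groups on both partners to lower the barrier, and it expected the cis alkene to keep the cost up.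

For what follows, unless something else is named, an energy here is an electronic energy at B3LYP-D3(BJ)/def2-SVP in the gas phase and a barrier is counted from the complex of the two partners. The charges are IAO charges and the bond orders are of Wiberg's kind, in the IAO basis.

The bonds to watch are C7-C2 and O3-C1. 25% into the stretch of the path in which the bonds change, the electronic energy at B3LYP-D3(BJ)/def2-SVP in the gas phase stands at 17.8 kcal/mol above the complex of the two partners; C7-C2 is 2.39 Å long (bond order 0.15), O3-C1 is 2.32 Å long (0.12).

Where does the transition state lie? The transition state is reached at 48% of the stretch of the path in which the bonds change. The blind forecast that the transition state would be central does not hold: judged by how far the bond changes have come at the transition state, 39% on average (under 40% early, over 60% late), the transition state is early; the per cent of the stretch says where it lies on the way, which is another measure. The reacting atoms at this transition state form a ring of six atoms, in the endo arrangement.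

How high is the barrier? The calculation gives a 26.6 kcal/mol barrier in electronic energy above the complex of the two partners at ωB97M-V/def2-TZVP//B3LYP-D3(BJ)/def2-SVP in the gas phase. The path itself carries a 22.8 kcal/mol barrier in electronic energy above the complex of the two partners at B3LYP-D3(BJ)/def2-SVP in the gas phase. The blind forecast of 17.0 kcal/mol for the barrier in electronic energy above the complex of the two partners at B3LYP-D3(BJ)/def2-SVP in the gas phase lies 5.8 kcal/mol under the calculated value.

On the sequence of the two new bonds, C7-C2 has made half of its change by 52% of the stretch of the path in which the bonds change, and O3-C1 has made half of its change by 58% of that stretch. The blind forecast that C7-C2 would change before O3-C1 along the path has the numbers leaning for it: they put C7-C2 ahead, though not by enough on every measure for a firm call. The forecast that the path would run in one stage holds: the path has a single stage.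

Return to C7-C2 and O3-C1 on the other side of the saddle point. 97% into the stretch of the path in which the bonds change, the electronic energy at B3LYP-D3(BJ)/def2-SVP in the gas phase stands at 8.9 kcal/mol below the complex of the two partners; C7-C2 is 1.59 Å long (bond order 0.94), O3-C1 is 1.56 Å long (0.84).

The path goes on beyond the point at 97% of that stretch: the energy there is still 13.6 kcal/mol above the minimum at the product end of the path. The calculation finds a reaction energy that comes to -22.5 kcal/mol in electronic energy between the minima at the two ends of the path at B3LYP-D3(BJ)/def2-SVP in the gas phase.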